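What becomes of the barrier of this step from one kind of calculation to another, and what can I carry over to a next step of its class?

Let us begin with what is drawn: `COc1ccc([SiH2:5][CH2:7]/[CH:1]=[CH:3]/C)cc1>>COc1ccc([SiH2:5][C@H:3](C)[CH:1]=[CH2:7])cc1`. As drawn, from left to right, this step is a 1,3-silyl shift of an allylsilane.

Look at what sits on the reacting atoms of the reactant. Si5 carries two hydrogens, a benzene ring with a methoxy group para to silicon, and the methylene carbon C7. C7 bears two hydrogens and is bonded to C1. C1 bears one hydrogen and is joined to C3 by a double bond, drawn trans. C3 bears one hydrogen and a methyl group. The reactant is therefore a silane with a four-carbon chain attached through its methylene end, and the methyl group stands at the other end of that chain. Both molecules are neutral, and no atom carries a formal charge.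

Now read across the arrow. At silicon, Si5-C7 breaks and a new bond Si5-C3 forms, so silicon changes its carbon partner from one end of the three-carbon unit C7, C1, C3 to the other. Along the carbon frame, C7-C1 rises to a double bond and C1-C3 drops to a single bond. C1 stays in the middle with its one hydrogen. The benzene ring, its methoxy group and the two hydrogens on silicon stay as drawn.

What is new in the product is a terminal methylene at C7 and a stereocentre at C3, which now bears silicon, methyl, hydrogen and C1. The reactant has no stereocentre.

Geometries from B3LYP-D3(BJ)/def2-SVP; on them electronic energies in the gas phase, barriers from the reactant at its lowest located minimum. -1.3 kcal/mol: by so much this step's barrier moves from B3LYP-D3(BJ)/def2-SVP, 48.5 kcal/mol, to B3LYP-D3(BJ)/def2-TZVP, 47.2 kcal/mol. That move has a median of -1.3 kcal/mol in its class (138 steps computed alike) and runs from -1.6 kcal/mol to -0.9 kcal/mol in eight of ten: this step lies inside that span. In eight of ten or more of these steps the class's median, added to the barrier at B3LYP-D3(BJ)/def2-SVP, gave the barrier at B3LYP-D3(BJ)/def2-TZVP to within 0.4 kcal/mol: on a next step of the class computed alike allow for that much. For this step the sum is 47.2 kcal/mol and the barrier at B3LYP-D3(BJ)/def2-TZVP 47.2 kcal/mol: 0.0 kcal/mol apart, within the allowance; taken as it is, the barrier at B3LYP-D3(BJ)/def2-SVP misses that at B3LYP-D3(BJ)/def2-TZVP by 1.3 kcal/mol; this step is one of the 138 steps counted.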